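`CC(=O)c1ccc([C:6]2=[C:3](Cl)[CH2:8][O:1][C:5](=O)[CH2:7]2)cc1`

The aryl group and the chlorine atom sit directly on reacting atoms, at the two ends of the ring double bond: C6 carries a phenyl ring with an acetyl group at its para position, and C3 carries chlorine. Next to these two carbons stand two methylene groups, C7 on C6 and C8 on C3. C7 is bonded on its other side to C5, the carbonyl carbon of an ester group, and C8 is bonded to O1, the ring oxygen of that ester. Read as a whole, the reactant `CC(=O)c1ccc([C:6]2=[C:3](Cl)[CH2:8][O:1][C:5](=O)[CH2:7]2)cc1` is a six-membered ring of five carbons and one oxygen, with one carbon-carbon double bond and one ester group built into it. Going round from C6, the ring runs through C7, C5, O1, C8 and C3, and back to C6.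

In the reaction `CC(=O)c1ccc([C:6]2=[C:3](Cl)[CH2:8][O:1][C:5](=O)[CH2:7]2)cc1>>CC(=O)c1ccc([C:6]([C:3](Cl)=[CH2:8])=[CH2:7])cc1.O=[C:5]=[O:1]`, the ring opens at two places: C7-C5 breaks and C8-O1 breaks. In the same step, C7-C6 rises to a double bond, C3-C8 rises to a double bond, O1-C5 rises to a double bond, and C6-C3 drops to a single bond. One molecule becomes two. C5 leaves with O1 and its carbonyl oxygen as carbon dioxide, `O=C=O`. The four carbons C7, C6, C3 and C8 stay behind as an open chain, the diene `[CH2:8]=[C:3](Cl)[C:6](=[CH2:7])c1ccc(C(C)=O)cc1`, in which C7 and C8 are the methylene ends and keep both their hydrogens. C6 and C3 are its two inner carbons. The aryl group stays on C6 and the chlorine stays on C3. The acetyl group, separated from C6 by the phenyl ring, is drawn the same in reactant and product.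

This reaction's class has a card, which rests on 38 reactions of our own computing; each is, as drawn, a retro-hetero-Diels-Alder loss of carbon dioxide from a 3,6-dihydro-2-pyranone to a diene, and has a path that joins its two ends; all of them start from a 3,6-dihydro-2-pyranone with groups at positions 4 and 5, and have an aryl or hetaryl group as their varied group. The level is ωB97M-V/def2-TZVP//B3LYP-D3(BJ)/def2-SVP in the gas phase, the energies are electronic, and a barrier counts from the minimum at the reactant end of the path. From 43.0 kcal/mol to 48.5 kcal/mol run the middle eight tenths of the card's barriers; the median of all is 44.5 kcal/mol. How far such an estimate carries, the members show: left out in turn and given the median of the others, they are missed by 1.7 kcal/mol on the mean; for 71% of them the estimate lies within two kcal/mol. For this reaction the estimate, the median of the other members, is 44.5 kcal/mol. Calculated, the barrier is 48.2 kcal/mol. This barrier lies inside the span in which eight of ten of the card's barriers lie. The estimate is 3.7 kcal/mol too low; this miss is larger than the card's mean error, 1.7 kcal/mol. At the saddle point, for C7-C5 the card's middle eight tenths run from 1.70 Å to 1.78 Å, the card's estimate is 1.75 Å, the calculated length 1.76 Å; for C8-O1 the card's middle eight tenths run from 2.17 Å to 2.25 Å, the card's estimate is 2.22 Å, the calculated length 2.19 Å. Judged by how far the bond changes have come, the transition state is central.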